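Start with what sits on the atoms that react. In the first partner, `[O-:4][N+:3]#[C:5]Br`, C5 carries the bromine and is joined by a triple bond to N3, and N3 carries O4. As drawn, N3 bears a formal plus charge and O4 a formal minus charge. The second partner, `CC(=O)O[C:8]1=[CH:7]CCCC1`, is built on a ring of six carbons. Its double bond runs between C8 and C7. C8 carries the oxygen of an acetate ester group, and C7 carries one hydrogen and a methylene of the ring. One end of that double bond has an oxygen on it and the other end has none.

The step as drawn is `Br[C:5]#[N+:3][O-:4].CC(=O)O[C:8]1=[CH:7]CCCC1>>CC(=O)O[C@@:8]12CCCC[C@@H:7]1[O:4][N:3]=[C:5]2Br`. As drawn, from left to right, this step is a 1,3-dipolar cycloaddition of a nitrile oxide to an alkene.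

Reading across the arrow, two bonds form: C5-C8 and O4-C7. C5, the carbon with the bromine, is now tied to C8, the ring carbon with the ester group, and O4 is tied to C7, the ring carbon with the hydrogen. The new ring runs through C5, N3, O4, C7 and C8, and it shares C7 and C8 with the old carbon ring. C8-C7 drops to a single bond. C5-N3 is drawn triple on the left and double on the right. The bromine stays on C5, the ester group stays on C8, and the product as drawn carries no formal charges. C7 and C8 are both drawn as stereocentres.

That much the drawing gives. The distances along the way and the cost of the climb take a calculation. What follows is electronic energy at B3LYP-D3(BJ)/def2-SVP in the gas phase, with each barrier counted from the complex of the two partners, wherever nothing else is named. Charges are IAO charges and bond orders are Wiberg bond orders in the IAO basis.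

The pairs to watch are C5 with C8 and O4 with C7. In the calculation, once 25% of the stretch of the path in which the bonds change lies behind, the electronic energy at B3LYP-D3(BJ)/def2-SVP in the gas phase has come to 15.9 kcal/mol above the complex of the two partners; C5-C8 measures 2.30 Å (bond order 0.22), O4-C7 measures 2.40 Å (0.17).

Where does the transition state lie? The transition state lies at 29% of the stretch of the path in which the bonds change. How high does it stand? The calculation gives a barrier of 16.1 kcal/mol in electronic energy above the complex of the two partners at B3LYP-D3(BJ)/def2-SVP in the gas phase. Beside it stands a barrier of 18.7 kcal/mol in electronic energy above the complex of the two partners at ωB97M-V/def2-TZVP//B3LYP-D3(BJ)/def2-SVP in the gas phase. How far have the forming bonds come at that point, taken as a pair? At the transition state the two forming bonds stand, on average, at 25% of their change in bond order; under 40% counts as early and over 60% as late, so it is early; the per cent of the stretch measures something else, the place on the way. The path has a single stage.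

Then look again at C5 with C8 and at O4 with C7: once 96% of the stretch of the path in which the bonds change lies behind, the electronic energy at B3LYP-D3(BJ)/def2-SVP in the gas phase has come to 26.2 kcal/mol below the complex of the two partners; C5-C8 measures 1.59 Å (bond order 0.93), O4-C7 measures 1.67 Å (0.81).

The point at 96% of that stretch is not the path's end: its energy stands 16.8 kcal/mol above the minimum at the product end of the path. For the whole step the calculation finds a reaction energy that comes to -43.0 kcal/mol in electronic energy between the minima at the two ends of the path at B3LYP-D3(BJ)/def2-SVP in the gas phase. B3LYP-D3(BJ)/def2-SVP puts this step's reaction energy too high: on the same geometries ωB97M-V/def2-TZVP gives -52.3 kcal/mol.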